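`Cc1cn(-c2c([CH:5]=[O:4])c(C)nn2-c2ccccc2)cn1.[RuH2:1]<-1<-2(<-[NH:3](CC[P]1(C(C)C)C(C)C)CC[P]2(C(C)C)C(C)C)<-[C-]#[O+]`

Start at the metal, with the two hydrides on Ru1, H1 being the one that moves, and with the partner that carries an aldehyde group. Here is the step: `Cc1cn(-c2c([CH:5]=[O:4])c(C)nn2-c2ccccc2)cn1.[RuH2:1]<-1<-2(<-[NH:3](CC[P]1(C(C)C)C(C)C)CC[P]2(C(C)C)C(C)C)<-[C-]#[O+]>>Cc1cn(-c2c([CH2:5][O-:4])c(C)nn2-c2ccccc2)cn1.[RuH+:1]<-1<-2(<-[NH:3](CC[P]2(C(C)C)C(C)C)CC[P]1(C(C)C)C(C)C)<-[C-]#[O+]`

In the starting complex Ru1 carries carbon monoxide and an amine pincer with two diisopropylphosphino arms. The amine nitrogen N3 is bonded to Ru1 and carries H3. The partner is a pyrazole ring with a phenyl group, a methyl group, a methylimidazolyl group and the aldehyde, whose carbon C5 is bonded to O4. Arrows in the drawing mark ligands that give both electrons of the bond. The two molecules form one complex at the start. What happens here is the shift of a hydride from a pincer complex of ruthenium to a carbonyl group, as far as the ion pair. As the drawing has it, C5-H1 forms, and Ru1-H1 breaks. Energies and geometries come from the neural network potential OrbMol v2. Keep H3 and O4 in mind throughout. This is one step of the cycle, from a complex treated as formed. First the forecast, then the calculation.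

The forecaster saw the structures, the type of step, the method and a remark on the start, but no number. The forecaster read the two hydrides as lying opposite each other, each pushing hard on the other, and it judged H1 unusually hydridic and loosely held, even with carbon monoxide withdrawing some density. It took the phosphino arms as strong donors and reasoned that their isopropyl groups, bulky as they are, left open the face bearing the amine hydrogen. It expected the aldehyde to sit in the outer sphere, with O4 hydrogen-bonded to H3 and C5 above H1, and it reasoned that this hydrogen bond would strengthen as negative charge built on O4, pulling the barrier down substantially. It judged C5 only a moderately strong electrophile, given the weak donation from the pyrazole ring and the bulk of the imidazole, but it did not let that change the picture much. It granted that charge separation in the gas phase is costly, yet it reasoned that the alkoxide stayed tightly paired with the cation through the hydrogen bond from H3 and electrostatic attraction. It also expected close contact with the new C5-H1 bond or with O4 to stabilize the open site on ruthenium opposite the remaining hydride, and it settled on a mildly uphill step with a moderate barrier. The forecaster concluded that a very reactive hydride and a mildly endothermic step pointed to a somewhat early saddle point, with Ru1-H1 stretched only modestly and C5-H1 still long, but it was mistaken to count the endothermicity as a reason, since by Hammond's postulate an uphill step points to a later saddle point.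

Now the calculation. OrbMol v2 aims to copy ωB97M-V/def2-TZVPD; a small network taught at this level on like steps corrected the electronic energies. Zero-point energy is missing from the electronic energies, while a hydrogen moves in this step. The scale is gas-phase electronic energy, from the first minimum. The step crosses a 5.5 kcal/mol barrier. A single conformer and arrangement of the partners was followed, and a lower one is not ruled out. The step ends 2.9 kcal/mol above its start, and that leaves 2.6 kcal/mol for the reverse step. One barrier of the step, forward or back, lies near the method's error.

Next, the geometry. At the top C5-H1 comes to 1.62 Å, and at the top Ru1-H1 measures 1.75 Å. At the top O4-C5 comes to 1.25 Å, and at the top O4···H3 comes to 1.85 Å. At the top N3-H3 reads 1.03 Å, and Ru1-N3 is 2.18 Å at the top. The angle Ru1-H1-C5 measures 146° at the top, and the angle N3-H3-O4 measures 155° at the top. The step ends at an ion pair, in which O4 is held by H3 on N3. At the end H1 still bridges to Ru1, though no bond is drawn. No bond lengths are given for the start and the end, as too few were checked.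

Time to score the forecast. The guess for the barrier, 9.0 kcal/mol, was 3.5 kcal/mol too high. On the end minus the start the forecaster named 4.0 kcal/mol, which is 1.1 kcal/mol too high. The guess for C5-H1 in the transition state, 1.60 Å, came out 0.02 Å too short. On Ru1-H1 in the transition structure the forecaster offered 1.87 Å, which is 0.12 Å too long.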